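Question: what happens along the path when `CC(C)O[C@@H]1C[C@H:1]2[N:3]=[N:6][C@:2]1(C)[N:5]=[N:9]2` loses dinitrogen, how high is the barrier, where does the transition state lie, and do the two breaking carbon-nitrogen bonds change one after the other or together?

The answer starts from the drawing. C2 is a bridgehead carbon that carries a methyl group and is joined to the ring carbon bearing the isopropoxy group. C1 is the other bridgehead; it carries one hydrogen and is joined to a methylene group, which links it to that same oxygen-bearing carbon. Two bridges span the bridgeheads, each with a nitrogen-nitrogen double bond. One runs from C1 through N3 and N6 to C2, and the other runs from C2 through N5 and N9 to C1. C2-N5 and N9-C1 break, so the second bridge departs as dinitrogen, with N5-N9 ending as its triple bond. In the ring that stays, C2-N6 and C1-N3 rise to double bonds, and N3-N6 drops to a single bond. The organic product, `CC1=NN=CC[C@H]1OC(C)C`, is a six-membered ring that still carries the methyl and isopropoxy groups.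

From these structures one would expect a large driving force for the loss of dinitrogen. One would also expect the extrusion to be easy. The forecaster judged that the two nitrogen bridges would withdraw electron density from the bridgeheads. It reasoned that this pull and the rigid cage should add to the barrier. The two breaking bonds were thought to differ. The forecaster reasoned that the methyl group on C2 would stabilize positive or radical character at that centre. C2-N5 should therefore stretch ahead of N9-C1. The forecaster still expected a single transition state and no intermediate. The forecaster concluded that a strongly exothermic reaction should pass an early transition state that would resemble the reactant.

The path can now be followed from the reactant end. The level is B3LYP-D3(BJ)/def2-SVP in the gas phase and the energies are given in electronic energy, unless something else is named; a barrier is counted from the minimum at the reactant end of the path. The charges are IAO charges and the bond orders are of Wiberg's kind, in the IAO basis. The two bonds to watch are C2-N5 and N9-C1. In the calculation, 2% into the stretch of the path in which the bonds change, the electronic energy at B3LYP-D3(BJ)/def2-SVP in the gas phase stands at 1.6 kcal/mol above the minimum at the reactant end of the path; C2-N5 is 1.55 Å long (bond order 0.89), N9-C1 is 1.52 Å long (0.91).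

How high is the summit? The calculation sets the climb at an 8.8 kcal/mol barrier in electronic energy above the minimum at the reactant end of the path at B3LYP-D3(BJ)/def2-SVP in the gas phase. Next to that figure stands an 11.8 kcal/mol barrier in electronic energy above the minimum at the reactant end of the path at ωB97M-V/def2-TZVP//B3LYP-D3(BJ)/def2-SVP in the gas phase. The blind forecast of 22.0 kcal/mol for the barrier in electronic energy above the minimum at the reactant end of the path at B3LYP-D3(BJ)/def2-SVP in the gas phase was 13.2 kcal/mol too high.

Where on the path does the summit lie? The transition state comes at 29% of the stretch of the path in which the bonds change. On its character, the blind forecast that the transition state would be early does not hold: judged by how far the bond changes have come, the transition state is central.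

How do C2-N5 and N9-C1 compare? C2-N5 and N9-C1 are about equally far along at the transition state. C2-N5 reaches half of its change at 35% of the stretch of the path in which the bonds change, and N9-C1 reaches half of its change at 36% of that stretch. For the sequence, the blind forecast that C2-N5 would change before N9-C1 along the path does not hold: along the path C2-N5 and N9-C1 change together.

What remains of the two bonds on the product side? Beyond the transition state, 77% into the stretch of the path in which the bonds change, the electronic energy at B3LYP-D3(BJ)/def2-SVP in the gas phase stands at 12.3 kcal/mol below the minimum at the reactant end of the path; C2-N5 is 2.26 Å long (bond order 0.10), N9-C1 is 2.28 Å long (0.11). The blind forecast that the path would run in one stage holds: the path has a single stage.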